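How high is the barrier when this ketone takes a hydride from ruthenium? Begin with the drawing, which sets a ketone beside a ruthenium pincer complex: `CCC[C@@H](CN1CCCC1)[C:5](c1ccc(Cl)c(Cl)c1)=[O:3].[RuH2:4]<-1<-2(<-[NH:6](CC[P]2(C)C)CC[P]1(C)C)<-[C-]#[O+]>>CCC[C@@H](CN1CCCC1)[C@@H:5](c1ccc(Cl)c(Cl)c1)[O-:3].[RuH+:4]<-1<-2(<-[P](CC[NH:6]1CC[P]2(C)C)(C)C)<-[C-]#[O+]`.

The step is the shift of a hydride from a pincer complex of ruthenium to a carbonyl group, as far as the ion pair. In the drawing C5-H4 forms, and Ru4-H4 breaks. The origin of energies and geometries is OrbMol v2 (a neural network potential). At the start Ru4 bears carbon monoxide and an amine pincer with two dimethylphosphino arms. The metal carries a further hydride besides H4, and H6 sits on N6, the amine nitrogen of the pincer. C5 carries O3, a dichlorophenyl ring and a branched chain ending in a pyrrolidine ring.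

The forecaster was given the structures, the type of step, the method and a remark on the start, and no number. The forecaster judged that the hydrides stood opposite each other on the metal, each pushing hard on the bond across from it, which left H4 hydridic and loosely held. It reasoned that the phosphine arms and the amine kept the metal a good donor despite the pull of the carbon monoxide. It expected H6 to hold O3 as charge built there, letting the transfer run outer-sphere with the ketone kept off the metal. It judged that the dichlorophenyl ring made C5 more electrophilic and eased the developing alkoxide, while the branched chain added some hindrance and its pyrrolidine stayed a bystander. It reasoned that separating charge would cost energy, offset in part by H6 keeping the alkoxide beside the open metal site and by the remaining hydride supporting that site. It concluded that the top of the barrier would come moderately late, though the weak Ru4-H4 bond need not stretch far.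

Now for the calculation. At the start the two drawn molecules lie together as one complex. OrbMol v2 was fitted to ωB97M-V/def2-TZVPD; a small network taught at this level on like steps corrected the electronic energies. Zero-point energy is left out of the electronic energies, while a hydrogen moves in this step. The measure is gas-phase electronic energy, from the first minimum. The computation finds an activation barrier of 6.0 kcal/mol. Just one starting conformer and arrangement of the partners was followed. On the barrier the forecaster gave 9.0 kcal/mol, which is 3.0 kcal/mol too high. The second minimum sits 1.5 kcal/mol above the first. That leaves an activation barrier of 4.5 kcal/mol for the way back. For end minus start the forecast came to 4.0 kcal/mol, 2.5 kcal/mol too high.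

Next, follow H4 between its partners. At the top of the barrier C5-H4 reads 1.66 Å. For C5-H4 at the saddle the forecast was 1.62 Å, 0.04 Å too short. Ru4-H4 stands at 1.76 Å at the top of the barrier. The forecast of 1.82 Å for Ru4-H4 in the transition state proved 0.06 Å too long. The angle Ru4-H4-C5 is 142° at the top of the barrier. Now follow H6 on N6. At the top of the barrier N6-H6 is 1.03 Å. At the top of the barrier O3···H6 reads 1.98 Å. At the top of the barrier the angle N6-H6-O3 comes to 153°. Then look at the carbonyl and the pincer. O3-C5 measures 1.25 Å at the top of the barrier. At the top of the barrier Ru4-N6 is 2.19 Å.

The final form needs a careful reading, as its drawing gives an alkoxide at O3 and a ruthenium cation. At the end H4 still bridges to Ru4, though the drawing shows no bond. At the end H6 is still on N6 and holds O3, and the two ions lie together as a pair. No bond lengths are given for the start and the end, as too few were checked. The earlier and later steps of the cycle were left out.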